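Which groups sit on or next to the reacting atoms in `[CH2:8]=[CH2:2].C[CH2:6][CH2:1]N>>[CH3:2][CH3:8].C/[CH:6]=[CH:1]\N`? Ethene, `[CH2:8]=[CH2:2]`, carries hydrogen alone: two hydrogens on C2, two on C8, and a double bond between them. Propylamine, `C[CH2:6][CH2:1]N`, is a chain of three carbons with an amino group at one end. That amino group sits on C1. The neighbouring carbon, C6, carries the methyl group that closes the chain. Each of these two carbons also bears two hydrogens: H1 is one of those on C1, and H6 is one of those on C6. Steps of two public data sets, computed anew, with the same pattern of forming, breaking and order-changing bonds between the same elements make up its class.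

Which bonds change between the two molecules? Four bonds to hydrogen are involved. C1-H1 and C6-H6 break. C2-H1 and C8-H6 form. Between the carbons, C1-C6 rises to a double bond and C2-C8 drops to a single bond.

Which hydrogen goes to which carbon? H1 passes from C1 to C2, and H6 passes from C6 to C8. Each of the two neighbouring carbons of the amine gives up one hydrogen, and each carbon of ethene takes one, all in the same step. At the saddle point the reacting atoms form a ring of six atoms: C1, H1, C2, C8, H6 and C6.

What is new in the products? Ethane, `[CH3:2][CH3:8]`, has a third hydrogen on each of C2 and C8. In `C/[CH:6]=[CH:1]\N`, a double bond joins C1 and C6; C1 now bears the amino group and one hydrogen, and C6 bears the methyl group and one hydrogen.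

Geometries from B3LYP-D3(BJ)/def2-SVP; on them electronic energies in the gas phase, barriers from the separated molecules. The barrier of this step: 47.6 kcal/mol at M06-2X/def2-TZVP; 48.8 kcal/mol at ωB97M-V/def2-TZVP; the move, +1.2 kcal/mol. The 71 steps of its class computed alike show +0.4 kcal/mol in the median for that change, eight of ten between -0.2 kcal/mol and +1.1 kcal/mol: this step lies over the upper end of that span. A small median move, +0.4 kcal/mol: what counts on a next step of this class computed alike is the allowance, 0.7 kcal/mol around the barrier at M06-2X/def2-TZVP with the median added: it held in eight of ten or more of these steps. For this step the sum did not come within the allowance: 48.0 kcal/mol, 0.8 kcal/mol from its barrier at ωB97M-V/def2-TZVP; taken as it is, the barrier at M06-2X/def2-TZVP misses that at ωB97M-V/def2-TZVP by 1.2 kcal/mol; this step is one of the 71 steps counted.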